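`[Pd+:2]<-1<-2([c:6]3cn([C@@H]4O[C@H](CO)[C@H]([C@H]4O)O)c4ncnc(c34)OC)(<-[CH2:4]=[CH2:3]1)<-[P:5](C)(CCC[P:1]2(C)C)C`

Next to the palladium sit ethylene, whose carbons are C3 and C4, and C6 of a deazapurine nucleoside, which has a methoxy group on its six-membered ring and a sugar on the nitrogen of its five-membered ring: `[Pd+:2]<-1<-2([c:6]3cn([C@@H]4O[C@H](CO)[C@H]([C@H]4O)O)c4ncnc(c34)OC)(<-[CH2:4]=[CH2:3]1)<-[P:5](C)(CCC[P:1]2(C)C)C>>[Pd+:2]<-1<-2([CH2:4][CH2:3][c:6]32c2c(ncnc2n([C@@H]2O[C@@H]([C@H]([C@H]2O)O)CO)c3)OC)<-[P:1](C)(C)CCC[P:5]1(C)C`

What happens here is an insertion of an alkene into a bond between cationic palladium and an aryl carbon. Arrows mark ligand atoms that lend electrons to the metal, and arrows from neighbouring carbons stand for one side-on hold. The geometries and energies were taken from a neural network potential named OrbMol v2. In the starting complex Pd2 carries bis(dimethylphosphino)propane. The system is a singly charged cation, treated without a counterion. As drawn, C6-C3 forms, Pd2-C3 breaks and Pd2-C6 loosens. At the start C6 stands across Pd2 from P1, at the end C4 from P5, and no rearranged form was calculated. At the start the alkene already lies in the plane of the other ligands, and the cost of turning it from an upright form is not counted. C6 stays on Pd2 at the end in a looser hold, drawn as an arrow.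

The forecaster was given the drawing, the kind of step, the method and a note on the starting form, but no number. The forecaster judged that the six-membered chelate ring pressed the aryl group and the alkene together with little strain, the methyl groups on phosphorus being small. It reasoned that P5, lying opposite the alkene, weakened the hold on that alkene and helped C6 slide toward C3. It took the five-membered ring of the deazapurine for electron-rich and expected it to turn perpendicular to the coordination plane and carry its pi density onto C3. It judged that the methoxy-bearing ring added a little crowding, while the unsubstituted ethylene offered no hindrance and the sugar lay too remote to matter. It reasoned that the positive charge made the alkene hungry for electrons, and it ranked the barrier slightly below that of a plain phenyl group. It judged the trade of a metal-alkene bond and the alkene pi bond for a carbon-carbon sigma bond clearly downhill, with a side-on contact from C6 recovering much of what the bare cation lost. It expected an early to central saddle point in which Pd2-C6 stretched only slightly, with C6 remaining a bridge.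

The calculated path begins with the forming bond. At the top of the barrier C6-C3 stands at 2.04 Å; it is 2.64 Å in the starting form and 1.52 Å in the final form. The guess for C6-C3 at the transition state, 1.99 Å, was 0.05 Å too short. Pd2-C6 passes from 2.05 Å in the starting form to 2.10 Å at the top of the barrier. On Pd2-C6 at the saddle point the forecaster gave 2.13 Å, which is 0.03 Å too long. Pd2-C3 moves from 2.36 Å through 2.40 Å at the top of the barrier to 2.68 Å. Pd2-C4 is 2.14 Å at the top of the barrier and 2.06 Å in the final form. C4-C3 is 1.35 Å in the starting form, 1.42 Å at the top of the barrier and 1.52 Å in the final form. Pd2-P1 goes from 2.36 Å through 2.29 Å at the top of the barrier to 2.22 Å. In the starting form the angle P1-Pd2-P5 is 94°, at the top of the barrier 94°, in the final form 97°.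

OrbMol v2 approximates ωB97M-V/def2-TZVPD; a small network taught at this level on similar steps corrected the electronic energies. Pd2-P5 measures 2.31 Å at the top of the barrier, against 2.27 Å in the starting form and 2.37 Å in the final form. Gas-phase electronic energy is meant, counted from the first minimum. The path climbs to a saddle point 6.5 kcal/mol above the start. The path was traced from a single starting conformer. The guess for the barrier, 14.5 kcal/mol, lay 8.0 kcal/mol too high. The end lies 18.3 kcal/mol below the start, and the final form faces a return barrier of 24.8 kcal/mol. On end minus start the forecaster named -15.0 kcal/mol, which is 3.3 kcal/mol too high.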